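Notes to self on this step: `[H]/[N:1]=[C:8](\C)C[C:6](=O)[CH2:3]O>>C[C:8]1([CH2:3]O)C[C:6](=O)[NH:1]1`. As drawn, N1 is an imine nitrogen with one hydrogen on it, double-bonded to C8. C8 also bears a methyl group and a methylene that links it to the ketone carbon C6. C6 holds the carbonyl oxygen and C3, and C3 is a methylene with a hydroxyl on it. On the right-hand side, C8 carries the methyl group and C3 with its hydroxyl, while N1 sits in a four-membered ring with C8, the methylene and C6. So C6-N1 forms, C3-C8 forms, C3-C6 breaks, and C8-N1 drops to a single bond.

Going by the structures alone, what should happen? The forecaster reasoned that the lone pair on N1 would attack the electrophilic carbon C6 first. It reasoned that C8 would become a good acceptor for C3 only once C6 had turned tetrahedral. The breaking of C3-C6 and the forming of C3-C8 should then come afterward. The forecaster concluded that the transition state would be late because the hard carbon-carbon cleavage would come behind the nitrogen attack. The path should run over a single saddle in two stages, nitrogen attack then alkyl migration. The forecaster argued that the alkyl shift, the four-membered ring and the poor migrating group C3 would all push the barrier up.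

Now the path. What follows is electronic energy at B3LYP-D3(BJ)/def2-SVP in the gas phase wherever nothing else is named, with each barrier counted from the minimum at the reactant end of the path. The bond orders are of Wiberg's kind, in the IAO basis and the charges are IAO charges.

Take C6-N1 and C3-C8 to begin with: at 25% of the stretch of the path in which the bonds change the electronic energy at B3LYP-D3(BJ)/def2-SVP in the gas phase is 59.6 kcal/mol above the minimum at the reactant end of the path, with C3-C8 at 2.50 Å (bond order 0.02), C6-N1 at 1.80 Å (0.40), C3-C6 at 1.73 Å (0.83).

Where does the transition state lie? The transition state comes at 47% of the stretch of the path in which the bonds change. The climb to that saddle comes out as a 92.3 kcal/mol barrier in electronic energy above the minimum at the reactant end of the path at ωB97M-V/def2-TZVP//B3LYP-D3(BJ)/def2-SVP in the gas phase. Next to it stands an 88.9 kcal/mol barrier in electronic energy above the minimum at the reactant end of the path at B3LYP-D3(BJ)/def2-SVP in the gas phase. The blind forecast of 46.0 kcal/mol for the barrier in electronic energy above the minimum at the reactant end of the path at B3LYP-D3(BJ)/def2-SVP in the gas phase was 42.9 kcal/mol too low.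

How far have the bonds come at the saddle? The blind forecast that the transition state would be late does not hold: judged by how far the bond changes have come at the transition state, 46% on average (under 40% early, over 60% late), the transition state is central; the per cent of the stretch says where it lies on the way, which is another measure. In the calculation, C6-N1 is further along than C3-C8 at the transition state.

Do the bonds change together or one after the other? The blind forecast that the path would run in two stages does not hold: along the path the bonds change in one stage. C6-N1 reaches half of its change at 39% of the stretch of the path in which the bonds change, C3-C6 reaches half of its change at 45% of that stretch, and C3-C8 reaches half of its change at 59% of that stretch.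

Now C6-N1 against C3-C6. The blind forecast that C6-N1 would change before C3-C6 along the path has the numbers leaning for it: they put C6-N1 ahead, though not by enough on every measure for a firm call.

Then C3-C6 and C3-C8 once more: at 77% of the stretch of the path in which the bonds change the electronic energy at B3LYP-D3(BJ)/def2-SVP in the gas phase is 50.8 kcal/mol above the minimum at the reactant end of the path, with C3-C8 at 2.11 Å (bond order 0.73), C6-N1 at 1.44 Å (1.04), C3-C6 at 2.40 Å (0.02).

The point at 77% of that stretch is not the path's end: its energy stands 57.1 kcal/mol above the minimum at the product end of the path. The step has a -6.3 kcal/mol reaction energy in electronic energy between the minima at the two ends of the path at B3LYP-D3(BJ)/def2-SVP in the gas phase.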